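Which bonds have to be made and broken to get from the left side to the right side of `C[S@@:5]([CH2:1][CH:7]=[CH2:6])=[N:3]C=O>>C[S:5][N:3](C=O)[CH2:6][CH:7]=[CH2:1]`?

C6-N3 has to be made and C1-S5 has to be broken. The step drawn here, read from left to right, is a [2,3] rearrangement of an allyl sulfilimine to an N-allyl sulfenamide. On the left stands `[CH2:6]=[CH:7][CH2:1][S@:5](C)=[N:3]C=O`: S5 carries a methyl group, holds the allyl chain through its methylene carbon C1, and is drawn with a double bond to N3. N3 bears a formyl group, and S5 is drawn as a stereocentre. The chain runs from C1 through C7 to C6, and C6 is its terminal methylene carbon, doubly bonded to C7. On the right stands `[CH2:1]=[CH:7][CH2:6][N:3](C=O)[S:5]C`: N3 now holds the chain through C6, and the bond between sulfur and nitrogen is drawn single. S5 is no stereocentre on that side. In the chain, C6-C7 drops to a single bond and C7-C1 rises to a double bond. C1 is now the terminal methylene carbon.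

In this class one molecule becomes another; both reaction energies are taken between the reactant and the product, each at its lowest located minimum, the reactant side's energy being taken off the product side's; energies, geometries and harmonic frequencies alike come from B3LYP-D3(BJ)/def2-SVP, gas phase. In electronic energy the reaction energy is -29.1 kcal/mol, with zero-point energy -28.2 kcal/mol: this step's correction comes to +0.9 kcal/mol. Zero-point energy is what vibrations hold even at absolute zero, and the correction is its change from the reactant side to the product side; the number of molecules stays the same, so no free motion is traded for vibration: the correction comes from vibrations that have grown stiffer or softer. Over 17,607 computed steps of every class in which one molecule becomes another (up to 26 non-hydrogen atoms), the middle one of the corrections is 0.0 kcal/mol; four in five stay between -0.9 kcal/mol and +1.9 kcal/mol; without a class to go by, the rule by the count of molecules gives the estimate: the electronic reaction energy itself, with a margin of 1.9 kcal/mol. In this class by itself 70 steps are counted: a median correction of +1.1 kcal/mol, with four in five from +0.6 kcal/mol to +1.3 kcal/mol; this step's own correction lies inside that range. Knowing the class sharpens the estimate: add 1.1 kcal/mol to the electronic reaction energy of a further step to reach the one with zero-point energy, margin 0.5 kcal/mol, that range's farthest reach from its median, which covers at least four in five of the counted steps; what the margin covers is the correction's spread, not the error of a reaction energy. Worked on this step, the rule by the count of molecules keeps -29.1 kcal/mol; the calculation has -28.2 kcal/mol; the two lie 0.9 kcal/mol apart, inside the count's margin of 1.9 kcal/mol. The class's rule yields -29.1 kcal/mol plus 1.1 kcal/mol, that is -28.0 kcal/mol, and leaves 0.2 kcal/mol to the computed -28.2 kcal/mol: inside the class's margin of 0.5 kcal/mol; on this step the class's rule is the closer of the two. A basis as small as def2-SVP describes oxidised sulfur poorly. This step's electronic reaction energy is better taken from ωB97M-V/def2-TZVP, which on the same geometries gives -22.3 kcal/mol.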